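A: The forecaster could see the structures, the bonds that change, the level, the medium and what was asked, and it could see no number of the calculation. The step it was given runs `COC(=O)[C:8](/[CH:7]=[N:9]/c1cccc(Cl)c1)=[N+:3]=[N-:2]>>COC(=O)[c:8]1[cH:7][n:9](-c2cccc(Cl)c2)[n:2][n:3]1`.

The step drawn here, read from left to right, is a ring closure of an alpha-diazoimine to a 1,2,3-triazole.

B: What can anyone read off the drawing?

A: The left side is an open chain. C8 carries the ester group and is joined to N3 of the diazo group, and N2 is the terminal nitrogen of that group. C8 is also joined to C7, and C7 is double bonded to N9, which bears the meta-chlorophenyl group. In the drawing N3 bears a formal positive charge and N2 a formal negative charge. The right side is a five-membered ring of three nitrogens and two carbons. One bond is drawn as forming, N9-N2, and none is drawn as breaking.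

B: So the questions are how hard that closure is and what its saddle point looks like. What did the forecaster make of the ester group?

A: The forecaster reasoned that the ester group on C8 would pull electron density from the reacting chain. It reasoned that N9 would then have to reach a less electron-rich N2, and that this should raise the barrier, but that reasoning is mistaken, as a less electron-rich N2 is a better electrophile for the lone pair of N9.

B: And the aryl group on N9?

A: The forecaster judged its effect to be small. It expected a slight loss in the donor quality of N9 from the mildly withdrawing aryl ring.

B: What would the chain have to do to close?

A: The forecaster thought that a cheap rotation about C7-C8 would bring N9 and N2 to the same side of the chain. It expected the barrier to be mainly entropic and conformational, with a small electronic cost.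

B: And the position of the saddle point along the path?

A: The forecaster reasoned that forming the triazole would give a large driving force. It expected an early transition state for that reason, with N9-N2 still long and well beyond its final length. It guessed a figure for the barrier and a figure for N9-N2.

B: Now the calculation. How high is the climb, and on what footing?

A: The level is ωB97M-V/def2-TZVP//B3LYP-D3(BJ)/def2-SVP in the gas phase and the energies are given in free energy (low modes after Grimme, 1 atm), unless something else is named; a barrier is counted from the minimum at the reactant end of the path.

B: Does a continuum medium move the barrier?

A: Going from the gas phase to the SMD (solvation model based on density) continuum model of acetonitrile at B3LYP-D3(BJ)/def2-SVP, in electronic energy, moves the barrier, counted from the reactant at its lowest located minimum, by 0.4 kcal/mol, which counts as about the same. For the other medium, going from the gas phase to the SMD (solvation model based on density) continuum model of toluene at B3LYP-D3(BJ)/def2-SVP, in electronic energy, moves the barrier, counted from the reactant at its lowest located minimum, by 0.5 kcal/mol, which counts as about the same.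

B: And the choice of functional?

A: On the geometries optimised at B3LYP-D3(BJ)/def2-SVP, the saddle point's and those of the minima on both sides, the barrier in free energy (low modes after Grimme, 1 atm) above the minimum at the reactant end of the path in the gas phase comes to 7.8 kcal/mol at B3LYP-D3(BJ)/def2-SVP, 7.9 kcal/mol at B3LYP/6-31G(d), 11.3 kcal/mol at M06-2X/6-31G(d), 10.3 kcal/mol at ωB97X-D/6-311+G(d,p) and 10.5 kcal/mol at ωB97M-V/def2-TZVP. The blind forecast of 13.0 kcal/mol for the barrier in free energy (low modes after Grimme, 1 atm) above the minimum at the reactant end of the path at ωB97M-V/def2-TZVP//B3LYP-D3(BJ)/def2-SVP in the gas phase came out 2.5 kcal/mol too high.

B: What separates the two ends of the path?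

A: The calculation arrives at a -14.8 kcal/mol reaction energy in free energy (low modes after Grimme, 1 atm) between the minima at the two ends of the path at ωB97M-V/def2-TZVP//B3LYP-D3(BJ)/def2-SVP in the gas phase.

B: Then the new bond itself. What are its distances?

A: The optimised structures have N9-N2 at 1.37 Å at the product end of the path and N9-N2 at 2.23 Å at the transition state. The forecast of 2.05 Å for N9-N2 came out 0.18 Å too short.

B: Distances are one measure. What is the other?

A: For that, by bond order is meant the Wiberg bond order in the IAO basis, by charge the IAO charge, at B3LYP-D3(BJ)/def2-SVP.

B: How far have the bonds come at the saddle point?

A: The forming bond shows an N9-N2 bond order of 0.32 at the transition state. Along the rest of the ring the calculation has an N3-N2 bond order of 2.25, a C7-C8 bond order of 1.18 and an N9-C7 bond order of 1.68. N9-N2 has covered 24% of the way to its product bond order.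

B: And the path as a whole?

A: Along the path the bonds change in one stage. The blind forecast that the transition state would be early holds: this is an early transition state.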